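`C[C:7](O)=[O:6].C/[CH:1]=[CH:8]/O`

The bonds to be made and broken between C7, O6, C1 and C8 are read off the labelled reaction `C[C:7](O)=[O:6].C/[CH:1]=[CH:8]/O>>C[C@:7]1(O)[O:6][C@@H:1](C)[C@@H:8]1O`. The steps of one class all share one pattern of changing bonds between the same elements; in this step a carbon-carbon bond forms, a carbon-oxygen bond forms, a carbon-carbon double bond becomes a single bond and a carbon-oxygen double bond becomes a single bond; the members are steps that start from two molecules, taken from a public data set and computed anew. For the class it counts which bonds change and which of them share an atom, nothing else in the molecules; no member has more than 10 non-hydrogen atoms. One reactant, `C[C:7](O)=[O:6]`, is acetic acid: C7 is a carboxyl carbon that bears a methyl group and a hydroxyl group and is double-bonded to O6. The other reactant, `C/[CH:1]=[CH:8]/O`, is an enol with a trans double bond as drawn between C1 and C8: C1 bears a methyl group and a hydrogen, C8 a hydroxyl group and a hydrogen. The new bond C7-C8 forms between the carboxyl carbon and the enol carbon that bears the hydroxyl group. The new bond O6-C1 forms between the carbonyl oxygen and the enol carbon that bears the methyl group. C8-C1 drops to a single bond, and C7-O6 drops to a single bond. The product `C[C@:7]1(O)[O:6][C@@H:1](C)[C@@H:8]1O` holds a ring of four atoms, one oxygen and three carbons. In that ring C7 bears the methyl and hydroxyl groups, C1 the methyl group and a hydrogen, and C8 the hydroxyl group and a hydrogen, while O6 links C7 to C1; C7, C1 and C8 are stereocentres as drawn. Both barriers count from the separated molecules, at B3LYP-D3(BJ)/def2-SVP in the gas phase, with geometries and harmonic frequencies of that level; in this class two molecules meet at the saddle point. A barrier with zero-point energy is the electronic barrier plus the change in the energy that vibrations retain at absolute zero. This step has an electronic barrier of 62.1 kcal/mol; with zero-point energy it stands at 62.2 kcal/mol: a correction of +0.1 kcal/mol. Counted over 181 of the class's steps, the correction has a median of +1.0 kcal/mol; the middle four fifths reach from +0.1 kcal/mol to +2.0 kcal/mol; the step told here lies at the lower end of that range. On a further step of the class add 1.0 kcal/mol to the electronic barrier and keep a margin of 1.0 kcal/mol: that held in at least four of five counted steps. The rule's answer for this step is 63.1 kcal/mol, the calculated barrier 62.2 kcal/mol; they part by 0.9 kcal/mol: inside the margin.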